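`C[CH2:6][CH2:9][CH:1]=O`

The drawing puts an aldehyde group at C1 and a methyl group on C6, with the methylene carbon C9 between them: `C[CH2:6][CH2:9][CH:1]=O>>C[CH:6]=[CH2:9].O=[CH2:1]`. This step is classed by the bonds that change in it: a carbon-hydrogen bond forms, a carbon-carbon bond breaks, a carbon-hydrogen bond breaks and a carbon-carbon single bond becomes a double bond; the other members are steps that start from one molecule, taken from two public data sets and computed anew, that share this pattern. Membership goes by the changing bonds and by which of them share an atom, not by what else the molecule bears; the largest member has 10 non-hydrogen atoms.

The reactant is butanal, an unbranched chain of four carbons that ends in the aldehyde group. C1 carries the oxygen through a double bond, bears one hydrogen of its own and is singly bonded to C9. C9 bears two hydrogens and is bonded to C6 on its other side. C6 bears the methyl group and two hydrogens, one of which is H6. One molecule goes in and two come out. The C6-H6 bond breaks and the C1-H6 bond forms, which carries H6 across to the aldehyde carbon. The C9-C1 bond breaks in the same step and parts the chain next to the aldehyde group. At the saddle point, C1, C9, C6 and H6 form a ring of four atoms. C6-C9 rises to a double bond in propene, where C6 bears the methyl group and one hydrogen, and C9 bears two hydrogens. C1 ends up in formaldehyde, bearing the oxygen, its own hydrogen and the former H6.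

Gas phase, electronic energies, barriers from the minimum at the reactant end of the path; the geometries come from B3LYP-D3(BJ)/def2-SVP. This step's barrier reads 75.0 kcal/mol at B3LYP/def2-SVP and 74.8 kcal/mol at B3LYP-D3(BJ)/def2-SVP, a move by -0.2 kcal/mol. The class's own record, 309 steps computed alike: a median move of -0.2 kcal/mol, eight of ten from -0.6 kcal/mol to +0.3 kcal/mol: this step lies inside that span. A small median move, -0.2 kcal/mol: the allowance is what to mind; for a next step of this class computed alike, add the class's median to its barrier at B3LYP/def2-SVP and allow 0.5 kcal/mol either way for the barrier at B3LYP-D3(BJ)/def2-SVP: it held in eight of ten or more of these steps. On this step itself the barrier at B3LYP/def2-SVP lies 0.2 kcal/mol from the one at B3LYP-D3(BJ)/def2-SVP; the median added brings it to 74.8 kcal/mol, 0.0 kcal/mol away: within the allowance. This step is one of the 309 steps counted.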